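Look at the two structures with me, with nothing else in hand. The reactant is `C[O:5][C:3](C)(C)/[C:9](N)=[CH:7]/N` and the product is `C[O:5][CH:7](N)[C:9](N)=[C:3](C)C`. The methoxy oxygen O5 starts on C3, the carbon with two methyl groups, and ends on C7, the carbon that bears an amino group and a hydrogen. C9, with its own amino group, lies between them. C3-O5 breaks and C7-O5 forms. Count the reacting atoms and you get O5, C3, C9 and C7, a ring of four atoms at the transition state.

What was the forecaster's first thought? The forecaster pictured O5 bridging the three-carbon unit and partly attached to both of its ends. The forecaster reasoned that the two methyl groups on C3 would steady a positive charge left there when the oxygen departs. It reasoned that the two amino groups would let the whole carbon fragment carry that charge with ease, and that O5 would take on alkoxide character. To the forecaster the crossing should therefore look like a tight ion pair. The forecaster argued that this polarity would ease the barrier, but that separating charge with no medium around it would still cost a great deal. With such an arrangement both partial bonds were expected to be long. The forecaster thought the breaking bond should be the shorter of the two, since the oxygen would not need to come close to C7 before the crossing. The forecaster concluded that the transition state would be central.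

Now to the calculation, and geometry comes before energy. Where does the departing bond start from? The optimised reactant has C3-O5 measuring 1.45 Å at the reactant end of the path. At the saddle point the same contact appears as C3-O5 measuring 2.35 Å at the transition state. On this distance, the forecast of 2.10 Å for C3-O5 came out 0.25 Å too short. And the new bond? The saddle point has C7-O5 measuring 2.39 Å, and the path ends with C7-O5 measuring 1.44 Å at the product end of the path. The blind forecast of 2.25 Å for C7-O5 at the transition state came out 0.14 Å too short, which counts as a hit.

How far have the two bonds come by then? You need a convention for that question: bond orders are Wiberg bond orders in the IAO basis and charges are IAO charges, at B3LYP-D3(BJ)/def2-SVP. In those terms the optimised saddle point carries a bond order of 0.22 for C3-O5 at the transition state and a bond order of 0.21 for C7-O5. Expressed as progress, C3-O5 has made 77% of its change in bond order, whereas C7-O5 has made 23% of its change in bond order. The carbon frame has a bond order of 1.48 for C3-C9 and a bond order of 1.27 for C9-C7. You can follow the oxygen through its charge as well: the computed values are -0.41 e on O5 at the reactant end of the path and -0.68 e on O5 at the transition state. For the two bonds as a pair, on average the two forming and breaking bonds stand at 50% of their change in bond order. That brings you to the place of the saddle point on the path: the blind forecast that the transition state would be central holds: the saddle point is central.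

A word on the motion itself. The vibrational analysis yields a single imaginary frequency of 156i cm-1, and within that mode C3-O5 makes up 69% of the stretching of the two forming and breaking bonds in the imaginary mode.

How high is the climb? Before any energy you need the frame of reference: the level is M06-2X/def2-TZVP//B3LYP-D3(BJ)/def2-SVP in the gas phase and the energies are given in electronic energy, unless something else is named; a barrier is counted from the minimum at the reactant end of the path. Between the two ends of the path the calculation finds a -2.6 kcal/mol reaction energy in electronic energy between the minima at the two ends of the path at M06-2X/def2-TZVP//B3LYP-D3(BJ)/def2-SVP in the gas phase. Two other functionals were tried on the same geometries. One of them returns a barrier of 45.7 kcal/mol in electronic energy above the minimum at the reactant end of the path at B3LYP-D3(BJ)/def2-SVP in the gas phase. The other returns a barrier of 51.2 kcal/mol in electronic energy above the minimum at the reactant end of the path at ωB97M-V/def2-TZVP//B3LYP-D3(BJ)/def2-SVP in the gas phase. The third value in the row is a barrier of 54.8 kcal/mol in electronic energy above the minimum at the reactant end of the path at M06-2X/def2-TZVP//B3LYP-D3(BJ)/def2-SVP in the gas phase. The blind forecast of 37.0 kcal/mol for the barrier in electronic energy above the minimum at the reactant end of the path at M06-2X/def2-TZVP//B3LYP-D3(BJ)/def2-SVP in the gas phase came out 17.8 kcal/mol too low.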